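`C[C:7]#[N+:9][CH-:3][C:2](Oc1ccccc1)=[CH2:8]`

A methyl group sits on C7 and a phenoxy group sits on C2, attached through its oxygen, in `C[C:7]#[N+:9][CH-:3][C:2](Oc1ccccc1)=[CH2:8]>>C[C:7]1=[N:9][CH:3]=[C:2](Oc2ccccc2)[CH2:8]1`. The step drawn here, read from left to right, is a 1,5-electrocyclisation of a C-vinyl nitrile ylide.

Notes on the reactant: it is an open chain. The five atoms C7, N9, C3, C2 and C8 make up its backbone, with C7 and C8 at the two ends. C7 is triply bonded to N9, N9 is singly bonded to C3, C3 is singly bonded to C2, and C2 is doubly bonded to C8. N9 carries the formal positive charge and C3 the formal negative charge. Substituents, atom by atom: C7 has the methyl group and no hydrogen, C3 has one hydrogen, C2 has the phenoxy group and no hydrogen, and C8 is the methylene end with two hydrogens. N9 has no substituent at all. The phenyl ring and the methyl group are spectators, with none of their bonds on the list of changes.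

Now the bond changes. One new bond forms, C7-C8, joining the two ends of the backbone. No bond breaks. C7-N9 goes from triple to double as drawn. C2-C8 drops to a single bond. C3-C2 rises to a double bond.

The product is a neutral molecule, and what is new in it is a five-membered ring holding one nitrogen. In that ring, C7 bears the methyl group and a double bond to N9, C8 is a methylene carbon between C7 and C2, C2 bears the phenoxy group, and C3 bears its hydrogen.

The geometries come from B3LYP-D3(BJ)/def2-SVP; the barriers, electronic energies in the gas phase, count from the reactant at its lowest located minimum. From B3LYP/def2-SVP to B3LYP-D3(BJ)/def2-SVP this step's barrier goes from 14.9 kcal/mol to 13.6 kcal/mol: by -1.3 kcal/mol. Over 39 steps of the class, computed alike, that change has a median of -0.8 kcal/mol; its middle eight tenths run from -1.5 kcal/mol to -0.2 kcal/mol: this step lies inside that span. What to allow for on a next step of this class computed alike: 0.7 kcal/mol around the barrier at B3LYP/def2-SVP with the class's median added, as in eight of ten or more of these steps. This step's own sum, 14.1 kcal/mol, misses its barrier at B3LYP-D3(BJ)/def2-SVP by 0.5 kcal/mol: within the allowance; without the median added the miss is 1.3 kcal/mol; this step is itself among the 39 steps counted.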